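`c1ccc(O[CH2:1][C:8][Cl:5])cc1`

Two bonds are at stake in this step, H1-C8 and H1-C1: `c1ccc(O[CH2:1][C:8][Cl:5])cc1>>c1ccc(O/[CH:1]=[CH:8]\[Cl:5])cc1`. H1-C8 forms and H1-C1 breaks, and C1-C8 rises to a double bond. The step drawn here, read from left to right, is a 1,2-shift of hydrogen in a singlet carbene. Look at the left-hand structure: C8 carries the chlorine Cl5 and is joined to C1, and it has only these two neighbours. C1 carries the oxygen of the phenoxy group and two hydrogens, one of them H1. On the right-hand side, C1 keeps the oxygen and one hydrogen, while C8 holds Cl5 and the former H1.

So how high is the climb from left to right? And when someone quotes you "the barrier" of this one saddle point, which number do they mean? Which kind of energy, which level, which medium? Let us take these one at a time, and you need a convention to start from. Barriers are counted from the reactant at its lowest located minimum; unless something else is named they are given in electronic energy, in the gas phase, at ωB97M-V/def2-TZVP//B3LYP-D3(BJ)/def2-SVP. On that footing, the calculation gives a 6.8 kcal/mol barrier in electronic energy above the reactant at its lowest located minimum at ωB97M-V/def2-TZVP//B3LYP-D3(BJ)/def2-SVP in the gas phase.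

What happens once you leave the bare electronic energy? With the vibrations' ground level included, the saddle point carries a 4.9 kcal/mol barrier in electronic energy with zero-point energy above the reactant at its lowest located minimum at ωB97M-V/def2-TZVP//B3LYP-D3(BJ)/def2-SVP in the gas phase. Next in line, you meet a 4.8 kcal/mol barrier in enthalpy above the reactant at its lowest located minimum at ωB97M-V/def2-TZVP//B3LYP-D3(BJ)/def2-SVP in the gas phase. Then comes the free energy, where the computed value is a 4.8 kcal/mol barrier in free energy (harmonic, 1 atm) above the reactant at its lowest located minimum at ωB97M-V/def2-TZVP//B3LYP-D3(BJ)/def2-SVP in the gas phase.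

What do you do with the soft vibrations? The treatment of low modes after Grimme gives each vibration an entropy between that of a harmonic oscillator and that of a free rotor, closer to the rotor the softer the vibration is, while zero-point energy and enthalpy stay harmonic. Applied to this saddle point, it gives a 4.9 kcal/mol barrier in free energy (low modes after Grimme, 1 atm) above the reactant at its lowest located minimum at ωB97M-V/def2-TZVP//B3LYP-D3(BJ)/def2-SVP in the gas phase. Change the standard state, and you arrive at a 4.8 kcal/mol barrier in free energy (harmonic, 1 M) above the reactant at its lowest located minimum at ωB97M-V/def2-TZVP//B3LYP-D3(BJ)/def2-SVP in the gas phase and at a 4.9 kcal/mol barrier in free energy (low modes after Grimme, 1 M) above the reactant at its lowest located minimum at ωB97M-V/def2-TZVP//B3LYP-D3(BJ)/def2-SVP in the gas phase.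

Now keep the geometries and change the level. How far does the number move? With the saddle point and the minima on both sides kept as optimised at B3LYP-D3(BJ)/def2-SVP, the barrier in electronic energy above the reactant at its lowest located minimum in the gas phase comes to 7.7 kcal/mol at B3LYP-D3(BJ)/def2-SVP, 6.5 kcal/mol at B3LYP/6-31G(d), 7.5 kcal/mol at B3LYP-D3(BJ)/def2-TZVP, 6.4 kcal/mol at M06-2X/6-311+G(d,p) and 6.8 kcal/mol at ωB97M-V/def2-TZVP. Set each against the level of the geometry. For the first pairing, in electronic energy in the gas phase, the change from B3LYP-D3(BJ)/def2-SVP to B3LYP/6-31G(d)//B3LYP-D3(BJ)/def2-SVP lowers the barrier, counted from the reactant at its lowest located minimum, by 1.2 kcal/mol. For the second, in electronic energy in the gas phase, the change from B3LYP-D3(BJ)/def2-SVP to B3LYP-D3(BJ)/def2-TZVP//B3LYP-D3(BJ)/def2-SVP moves the barrier, counted from the reactant at its lowest located minimum, by 0.2 kcal/mol, which counts as about the same. For the third, in electronic energy in the gas phase, the change from B3LYP-D3(BJ)/def2-SVP to M06-2X/6-311+G(d,p)//B3LYP-D3(BJ)/def2-SVP lowers the barrier, counted from the reactant at its lowest located minimum, by 1.3 kcal/mol.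

Last come the surroundings. What does a continuum around the molecule do to the saddle point? With one model, going from the gas phase to a conductor-like polarizable continuum model of acetonitrile at B3LYP-D3(BJ)/def2-SVP, in electronic energy, lowers the barrier, counted from the reactant at its lowest located minimum, by 1.8 kcal/mol. With a second, going from the gas phase to the SMD (solvation model based on density) continuum model of acetonitrile at B3LYP-D3(BJ)/def2-SVP, in electronic energy, lowers the barrier, counted from the reactant at its lowest located minimum, by 2.4 kcal/mol. With a third, going from the gas phase to a conductor-like polarizable continuum model of toluene at B3LYP-D3(BJ)/def2-SVP, in electronic energy, moves the barrier, counted from the reactant at its lowest located minimum, by 0.9 kcal/mol, which counts as about the same. With a fourth, going from the gas phase to the SMD (solvation model based on density) continuum model of toluene at B3LYP-D3(BJ)/def2-SVP, in electronic energy, lowers the barrier, counted from the reactant at its lowest located minimum, by 1.3 kcal/mol.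

And where does the step lead? The path ends with a reaction energy of -62.0 kcal/mol in electronic energy between the minima at the two ends of the path at B3LYP-D3(BJ)/def2-SVP in the gas phase. It also shows a reaction energy of -58.7 kcal/mol in electronic energy between the minima at the two ends of the path at ωB97M-V/def2-TZVP//B3LYP-D3(BJ)/def2-SVP in the gas phase.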